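`F[C:9][F:3].FC(F)(F)OC[C:5]#[CH:4]`

How does the carbene carbon C9 end up bonded to both carbons of this triple bond, and how high is the climb on the way?

Good question, and we can begin with nothing but the drawings. The carbene is `F[C:9][F:3]`: one carbon, C9, with two fluorines on it, one of them labelled F3. Nothing else sits on that carbon. The alkyne is `FC(F)(F)OC[C:5]#[CH:4]`. Its triple bond joins C4 and C5. C4 stands at the end of the chain and bears a single hydrogen. C5 bears a methylene group, and that methylene group is tied to an oxygen, which in turn carries a trifluoromethyl group. So the two ends of the triple bond differ: a hydrogen on one end, a carbon chain on the other.

The step drawn here, read from left to right, is an addition of a singlet carbene to an alkyne (a cyclopropene forms).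

Reading across the arrow, two bonds form, C9-C4 and C9-C5, and C4-C5 drops to a double bond. The drawn product is `FC(F)(F)OC[C:5]1=[CH:4][C:9]1(F)[F:3]`. It holds a three-membered ring. In that ring C9 keeps its two fluorines, C4 keeps its hydrogen and C5 keeps its methylene group.

Let us hear first what a forecaster expected from these structures alone. The forecaster reasoned that the fluorines would donate into the empty orbital of C9. It concluded that this would leave a stabilized, electrophilic but sluggish carbene. The forecaster thought that an alkyne would be a poorer partner than an alkene because its pi system would be held tightly. It concluded that the barrier should stand above that of a bare methylene addition. The forecaster pictured the empty orbital of C9 meeting the pi bond and leaning toward one of the two carbons. It pictured the lone pair of C9 then donating into the pi-star orbital to close the second bond. The forecaster argued that the oxygen and the trifluoromethyl group would pull electron density away inductively. It reasoned that the electrophilic carbene should prefer the terminal C4 because C4 would offer more available pi density. It expected C9-C4 to form ahead of C9-C5. The forecaster judged that a stabilized carbene should give a transition state in a central position. It expected both bonds to form in one continuous motion through a single transition state, in one stage.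

Now to the calculation, and to two conventions for all that comes next. Energies are given in electronic energy at B3LYP-D3(BJ)/def2-SVP in the gas phase, unless something else is named, and a barrier is counted from the complex of the two partners. Alongside that, the bond orders are of Wiberg's kind, in the IAO basis.

Along the path, the things to watch are the distances from C9 to C4 and to C5, each with its bond order. 24% into the stretch of the path in which the bonds change, the electronic energy at B3LYP-D3(BJ)/def2-SVP in the gas phase stands at 6.6 kcal/mol above the complex of the two partners; C9-C4 is 2.15 Å long (bond order 0.26), C9-C5 is 2.64 Å long (0.20).

Where is the top of the climb? The transition state lies at 33% of the stretch of the path in which the bonds change. What do the same two contacts look like up there? 33% into the stretch of the path in which the bonds change, the electronic energy at B3LYP-D3(BJ)/def2-SVP in the gas phase stands at 7.5 kcal/mol above the complex of the two partners; C9-C4 is 1.98 Å long (bond order 0.41), C9-C5 is 2.56 Å long (0.31).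

How high is that top? The calculation gives a 7.5 kcal/mol barrier in electronic energy above the complex of the two partners at B3LYP-D3(BJ)/def2-SVP in the gas phase. Next to it stands a 13.6 kcal/mol barrier in electronic energy above the complex of the two partners at ωB97M-V/def2-TZVP//B3LYP-D3(BJ)/def2-SVP in the gas phase. The blind forecast of 10.0 kcal/mol for the barrier in electronic energy above the complex of the two partners at B3LYP-D3(BJ)/def2-SVP in the gas phase was 2.5 kcal/mol too high. The blind forecast that the transition state would be central does not hold: judged by how far the bond changes have come, the transition state is early. As to the form of the path as a whole, the forecast that the path would run in one stage does not hold: the path runs in two stages through a single transition state, with no minimum between them.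

And do the bonds change together or one after the other? Take each new bond on its own. C9-C4 reaches half of its change at 38% of the stretch of the path in which the bonds change. C9-C5 reaches half of its change at 48% of that stretch. Concerning the sequence, the blind forecast that C9-C4 would change before C9-C5 along the path has the numbers leaning its way: they put C9-C4 ahead, though not by enough on every measure for a firm call.

Now go further along the path and look at the same two bonds once more. 75% into the stretch of the path in which the bonds change, the electronic energy at B3LYP-D3(BJ)/def2-SVP in the gas phase stands at 4.9 kcal/mol below the complex of the two partners; C9-C4 is 1.43 Å long (bond order 1.09), C9-C5 is 2.08 Å long (0.62). The point at 75% of that stretch is not the path's end: its energy stands 46.6 kcal/mol above the minimum at the product end of the path. The step has a -51.5 kcal/mol reaction energy in electronic energy between the minima at the two ends of the path at B3LYP-D3(BJ)/def2-SVP in the gas phase.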